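Before any claim about energy, what do the drawn structures establish? The reaction reads: `C(NC(=S)Nc1ccc(S(=O)(NC[CH:6]=[CH2:3])=O)cc1)(=O)c1ccc(cc1)-c1ccccc1.C1CCC(CC1)[C:4]#[N+:5][O-:7]>>c1(ccc(S(=O)(NC[C@@H:6]2[CH2:3][C:4](=[N:5][O:7]2)C2CCCCC2)=O)cc1)NC(NC(c1ccc(cc1)-c1ccccc1)=O)=S`

Read left to right, the step is a cycloaddition of a nitrile oxide to a terminal alkene.

In the substrate, a sulfonamide nitrogen carries a methylene group bonded to C6, and C6 is double-bonded to the terminal C3. At the other end of the molecule lie a thiourea unit, an amide carbonyl and a biphenyl group. In the cyclohexyl nitrile oxide, C4 bears the cyclohexyl ring and is triple-bonded to N5, which carries O7. On the product side, C3-C4 and C6-O7 are new bonds, C3-C6 is drawn as a single bond and C4-N5 as a double bond. The product holds a five-membered ring with one nitrogen and one oxygen in it.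

What could be inferred from this alone? The forecaster had the structures, the bonds that change, the method and what was asked, and no number. The forecaster reasoned that both new bonds would form in one step, at unequal rates. The forecaster judged the terminal C3 to be unhindered and expected C3-C4 to run ahead of C6-O7. It reasoned that the arm on C6 should delay closure at that end. The forecaster expected only a mild imbalance, with C6-O7 the longer of the two at the saddle point.

And what should the barrier be? The forecaster judged the alkene to be unactivated. The forecaster assumed the remote acylthiourea and biphenyl portions to be spectators. It reasoned that bending the dipole should cost only a moderate amount of energy. It reasoned that a barrier in electronic energy should carry no entropy penalty. The forecaster thought that attractive contacts in so large a system should trim the barrier slightly.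

Those are expectations, so each needs its number.

A neural network potential named OrbMol v2 provided energies and structures. The potential approximates ωB97M-V with def2-TZVPD. A small network trained on related steps at the potential's target DFT level corrected both geometries and energies. Barriers count from the isolated molecules, in gas-phase electronic energy.

What is the barrier? The calculation yields a 6.4 kcal/mol barrier. The blind guess of 11.0 kcal/mol for the barrier proved 4.6 kcal/mol too high. One starting conformer stands behind the barrier.

How do the two sides of the equation compare in energy? The step has an energy change of -55.8 kcal/mol, between the separated, relaxed molecules of the two sides.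

Now the bonds. Wiberg bond orders and charges are those of GFN2-xTB.

What has to be known about the bonds of the reactants? The saddle point shows a bond order of 1.69 for C3-C6 at the transition state and a bond order of 2.11 for C4-N5. Beside them stands a bond order of 1.36 for N5-O7.

And the two new bonds? That same structure has a bond order of 0.27 for C3-C4 and a bond order of 0.20 for C6-O7.

Bond orders are one measure, so what do the distances say? The product has C3-C4 measuring 1.51 Å at the product end of the path and a C6-O7 distance of 1.44 Å at the end of the path.

The optimised saddle point has C3-C4 at 2.18 Å in the transition state. The forecast of 2.22 Å for C3-C4 ended up 0.04 Å too long.

The second new bond comes out with C6-O7 measuring 2.24 Å at the saddle. The guess of 2.38 Å for C6-O7 proved 0.14 Å too long.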